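Draw the two starting diazo compounds side by side, `COC(=O)[C:4](C)=[N+:5]=[N-:2]` and `C[C:4](=[N+:5]=[N-:2])c1ccccc1`, and read what sits on C4, the carbon end of the diazo unit. Both have a methyl group there. The second group on C4 is a methoxycarbonyl group in one and a phenyl ring in the other, each bonded straight to C4 through a carbon. That is the whole change, and the partner is ethylene, `[CH2:7]=[CH2:8]`, in both. The changed group stands on an atom that gains a bond. C4-C7 forms and N2-C8 forms, and a five-membered ring closes through C4, N5, N2, C8 and C7. C4-N5 drops to a single bond and C7-C8 drops to a single bond. The two reactions are `COC(=O)[C:4](C)=[N+:5]=[N-:2].[CH2:7]=[CH2:8]>>COC(=O)[C@:4]1(C)[N:5]=[N:2][CH2:8][CH2:7]1` and `C[C:4](c1ccccc1)=[N+:5]=[N-:2].[CH2:7]=[CH2:8]>>C[C@:4]1(c2ccccc2)[N:5]=[N:2][CH2:8][CH2:7]1`.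

The forecaster reasoned that ethylene would draw mainly on the filled orbital of the dipole on C4 and N2. It reasoned that anything pulling density away from C4 would raise the barrier. The ester group was expected to do this by taking negative character from C4 into the carbonyl. That should lower the filled orbital and weaken its hold on ethylene. The phenyl ring was expected to lift the same orbital somewhat. The forecaster concluded that the phenyl member would have the lower barrier, and it guessed a size for the gap.

Unless something else is named, an energy here is an electronic energy at ωB97M-V/def2-TZVP on geometries from B3LYP-D3(BJ)/def2-SVP in the gas phase, and a barrier is counted from the separated molecules. The blind forecast that the phenyl member would have the lower barrier holds: the barrier in electronic energy above the separated molecules at ωB97M-V/def2-TZVP//B3LYP-D3(BJ)/def2-SVP in the gas phase for the methoxycarbonyl member, 16.5 kcal/mol, is higher than that for the phenyl member, 14.1 kcal/mol. On the size of the gap, the blind forecast of 2.0 kcal/mol for the gap by which the phenyl member would lie below the other, both barriers taken in electronic energy above the separated molecules at ωB97M-V/def2-TZVP//B3LYP-D3(BJ)/def2-SVP in the gas phase, came out 0.4 kcal/mol too small, which counts as a hit. In the calculation, the barrier in electronic energy above the separated molecules at ωB97M-V/def2-TZVP//B3LYP-D3(BJ)/def2-SVP in the gas phase of the methoxycarbonyl member lies 2.4 kcal/mol above that of the phenyl member.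

Next come the two transition states. Bond orders are Wiberg bond orders in the IAO basis and charges are IAO charges, at B3LYP-D3(BJ)/def2-SVP. The bond to ask about is C4-C7, at the carbon that carries the changed group, and N2-C8 stands beside it. At the transition state of the methoxycarbonyl member, C4-C7 and N2-C8 are about equally far along, and C4-C7 and N2-C8 are about equally far along at the transition state of the phenyl member. The transition state is early in both members. The two members are about the same in the share of its change in bond order that C4-C7 has made, the share of its change in bond order that N2-C8 has made, the charge on C7 and the charge on C8, all at the transition state.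

The two ends of the diazo unit come next. C4 is the atom with the changed group: the charge on C4 at the transition state of the phenyl member, 0.04 e, is more positive than that at the transition state of the methoxycarbonyl member, -0.01 e. At N2, the other end, the charge on N2 at the transition state of the phenyl member, -0.10 e, is more negative than that at the transition state of the methoxycarbonyl member, -0.07 e.

The step ends in the closed ring. The reaction energy in electronic energy between the separate, relaxed molecules of the two sides at ωB97M-V/def2-TZVP//B3LYP-D3(BJ)/def2-SVP in the gas phase for the phenyl member, -38.3 kcal/mol, is lower than that for the methoxycarbonyl member, -35.0 kcal/mol. To close the comparison, the barrier in electronic energy above the separated molecules at B3LYP-D3(BJ)/def2-SVP in the gas phase for the methoxycarbonyl member, 13.1 kcal/mol, is higher than that for the phenyl member, 11.3 kcal/mol.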